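You start with the groups that sit on the reacting atoms, and you read them off the reaction as drawn: `Fc1ccc(-c2ccc[n:5]c2)cc1.C[C:8](=[O:3])[O:4][OH:1]>>Fc1ccc(-c2ccc[n+:5]([O-:1])c2)cc1.C[C:8]([OH:3])=[O:4]`. As drawn, from left to right, this step is an oxidation of a pyridine at nitrogen to its N-oxide by a peracid. Which molecule carries the nitrogen? One reactant is a pyridine, and its ring nitrogen N5 is drawn with no oxygen on it and no formal charge. A phenyl ring with a para fluorine stands on a ring carbon meta to N5. What is the partner? It is peracetic acid, whose peroxide chain runs from the carbonyl carbon C8 through O4 to O1, and O1 carries the hydrogen H1. O3 is the carbonyl oxygen on C8. Now look at the right-hand side. One product is the N-oxide of that pyridine, with a formal plus charge on N5 and a formal minus charge on O1. The other product is acetic acid. You count two molecules on the left and two on the right. Which bonds are new? You find two: N5-O1 forms, and H1-O3 forms. Which bonds are gone? Again you find two: O1-O4 breaks, and O1-H1 breaks. What becomes of the carbonyl group? C8-O3 drops to a single bond, and O4-C8 rises to a double bond. In the acid, O4 is the carbonyl oxygen, and O3 is the hydroxyl oxygen that carries the former H1. The level is B3LYP-D3(BJ)/def2-SVP in the gas phase, for geometries and harmonic frequencies too; the class is one in which two molecules become two others; both reaction energies are differences between the separate, relaxed molecules of the two sides, product side less reactant side. A correction of +0.5 kcal/mol leads from this step's reaction energy of -25.6 kcal/mol in electronic energy to -25.1 kcal/mol with zero-point energy. The correction is a change in zero-point energy, the energy that every vibration keeps even at absolute zero: the product side's less the reactant side's. Taking every class together, over 2,071 computed steps in which two molecules become two others, none larger than 23 non-hydrogen atoms, +1.2 kcal/mol is the median correction, and from -0.2 kcal/mol to +1.8 kcal/mol lie four in five; for a similar step of a class not counted here: add 1.2 kcal/mol to its electronic reaction energy; margin 1.4 kcal/mol. A step run backwards has the opposite correction, though, so that estimate holds only for steps like those counted. Within the class, over 58 counted steps, the correction has its median at +0.6 kcal/mol; +0.5 kcal/mol to +0.7 kcal/mol holds four of five; the step told here stands at the lower end of that range. The reaction energy with zero-point energy of a further step of this class is estimated by its electronic reaction energy plus 0.6 kcal/mol, the margin being 0.1 kcal/mol (how far that range reaches from its median); it is the correction's spread that the margin measures: how accurate the reaction energy is at this level is another matter. For this step the count of molecules alone leads to -24.4 kcal/mol, the calculation to -25.1 kcal/mol: a gap of 0.7 kcal/mol, inside the count's margin of 1.4 kcal/mol. With the class's median instead, -25.6 kcal/mol plus 0.6 kcal/mol makes -25.0 kcal/mol, 0.1 kcal/mol away from the computed -25.1 kcal/mol, inside the class's margin of 0.1 kcal/mol; on this step the class's rule is the closer of the two.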